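`O=[C:5]1[CH2:9][CH:7]=[C:1](Cl)[C@H:8](c2ccccc2)[O:2]1>>O=[C:5]=[O:2].Cl/[C:1]([CH:7]=[CH2:9])=[CH:8]/c1ccccc1`

`N#CC[C:1]1=[CH:7][CH2:9][C:5](=O)[O:2][C@@H:8]1c1ccccc1>>N#CC/[C:1]([CH:7]=[CH2:9])=[CH:8]/c1ccccc1.O=[C:5]=[O:2]`

Read from left to right, both reactions drawn here are of one class: each is a retro-hetero-Diels-Alder loss of carbon dioxide from a 3,6-dihydro-2-pyranone to a diene.

The single change between the two structures is the group on C1: the chloro member carries a chlorine atom there, and the cyanomethyl member carries a methylene that bears a cyano group. Each reactant is a six-membered ring, a cyclic ester, and the ring runs O2, C5, C9, C7, C1, C8. C5 is the carbonyl carbon, bonded to the ring oxygen O2. C9 is a ring methylene. C7 and C1 share the ring double bond. C8 bears a hydrogen and a phenyl group and closes the ring back to O2.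

In both members two bonds break, C9-C5 and C8-O2, and none forms. The ring opens in two places, and C5 leaves with O2 and its carbonyl oxygen as carbon dioxide, in which O2-C5 rises to a double bond. In the carbon chain that remains, C9-C7 rises to a double bond, C1-C8 rises to a double bond, and C7-C1 drops to a single bond.

C1 stays bonded to C7 and C8, so the varied group sits on an atom that is on neither breaking bond. It stands next to C8, which is cut from O2.

The products of each member are carbon dioxide and a diene, with C9, C7, C1 and C8 as its four-carbon chain and the phenyl group on C8.

One set of geometries, from B3LYP-D3(BJ)/def2-SVP, serves both kinds of energy, and the harmonic frequencies come from there too; for either member a barrier is the height above the reactant at its lowest located minimum; every barrier below is computed at B3LYP-D3(BJ)/def2-SVP in the gas phase; at 1.0 kcal/mol or less a gap counts as too close to call; the free energies are for 298.15 K, each molecule taken as an ideal gas at 1 atm.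

In electronic energy the barrier is 39.9 kcal/mol for the chloro member and 41.0 kcal/mol for the cyanomethyl member: the chloro member has the lower barrier, by 1.1 kcal/mol.

The barriers in free energy are 37.1 kcal/mol for the chloro member and 38.4 kcal/mol for the cyanomethyl member: the chloro member has the lower barrier, by 1.3 kcal/mol.

Between electronic energy and free energy the two barriers move by -2.8 kcal/mol (the chloro member) and -2.6 kcal/mol (the cyanomethyl member): the gap (the cyanomethyl member's barrier less the chloro member's) goes from +1.1 kcal/mol to +1.3 kcal/mol and so moves by 0.2 kcal/mol.

Among 387 counted pairs that 306 reactions of the class form, barriers move by 2.1 kcal/mol in the median, gaps by 0.5 kcal/mol, each taken without its sign; in eight of ten pairs the gap moves by 1.1 kcal/mol at most; among the 267 pairs with a called gap in electronic energy the order is the same in free energy for 242, the other way round for 1 and too close to call for 24; this pair is among those counted.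

Should a further pair of this class come up, carry the gap over from electronic energy to free energy unchanged and allow 1.1 kcal/mol, which covers eight cases of ten; a single barrier is another matter: its median move, 2.1 kcal/mol, is at least twice the gap's, 0.5 kcal/mol; none of these numbers says how accurate the harmonic treatment is.

For this pair the gap's move is 0.2 kcal/mol: within the 1.1 kcal/mol that covers eight cases of ten; the pair's order holds: the chloro member has the lower barrier in electronic energy and in free energy.

How often such an estimate holds was counted on some computed cases of the class; for further cases it may hold less often.

Outside that comparison, on the same geometries, the more reliable ωB97M-V/def2-TZVP gives electronic barriers of 47.5 kcal/mol for the chloro member and 49.0 kcal/mol for the cyanomethyl member.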